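What the forecaster could see was the drawn step: which atoms join, which bonds change, and which groups sit on each molecule. What it could not see was any number from the calculation. The step as drawn is `C/[N:2]=[N+:7](\C)[N-:4]C1CC1.FC[C:8]#[CH:6]>>C[N:2]1[N:7](C)[N:4](C2CC2)[C:8](CF)=[CH:6]1`.

The step drawn here, read from left to right, is a 1,3-dipolar cycloaddition of an azimine to an alkyne.

Here partner A is `C/[N:2]=[N+:7](\C)[N-:4]C1CC1`, which bears N2, N4 and N7, and partner B is `[CH:6]#[C:8]CF`, which bears C6 and C8.

Start by walking along the drawing. Partner A is a chain of three nitrogens with N7 in the middle. N2 carries a methyl group and a double bond to N7. N7 carries the second methyl group and the formal positive charge. N4 carries the formal negative charge and a cyclopropyl ring. In partner B, C6 is the terminal alkyne carbon with its hydrogen, and C8 carries the fluoromethyl group. Two bonds form, N2-C6 and N4-C8, and they close a ring of five atoms: N2, N7, N4, C8 and C6. In the drawn product, N2-N7 drops to a single bond and C6-C8 is a double bond.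

The forecaster reasoned from that drawing alone. It reasoned that two strong single bonds would replace one pi bond of the alkyne and one of the dipole. It concluded that the step would be strongly exothermic. A step like that should have an early transition state, with both forming bonds still long. The forecaster reasoned that the anionic N4 was the more nucleophilic end of partner A. It inferred that N4-C8 would be marginally the shorter of the two forming bonds. The forecaster judged that bending the alkyne at both carbons and closing the angle of the azimine would cost some energy. It guessed a figure for the barrier on those grounds, and it guessed a length for each forming bond.

Now the saddle point itself. The optimised structure has N2-C6 measuring 2.02 Å at the transition state, and the forecast of 2.30 Å for N2-C6 was 0.28 Å too long. Turning to the other end of the dipole, the computed geometry has N4-C8 measuring 2.29 Å, and the forecast of 2.24 Å for N4-C8 was 0.05 Å too short, which counts as a hit. The guess that N4-C8 would be the shorter forming bond did not hold. For scale, the finished ring in the calculation has N2-C6 measuring 1.40 Å at the product end of the path and N4-C8 measuring 1.45 Å.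

Distances are one way to judge a bond, and bond orders are another. Charges are IAO charges and bond orders are Wiberg bond orders in the IAO basis, at B3LYP-D3(BJ)/def2-SVP. On that measure the saddle point has an N2-C6 bond order of 0.41 at the transition state and an N4-C8 bond order of 0.28. Inside the two partners, the same structure carries an N2-N7 bond order of 1.27, an N7-N4 bond order of 1.32 and a C6-C8 bond order of 2.44. Between the partners, partner A has given up 0.11 e of charge at the transition state, and partner B has taken up 0.11 e of charge at the transition state.

How far along the path does that put the structure? N2-C6 stands at 36% of its change in bond order at the transition state, and N4-C8 stands at 28% of its change in bond order. On average the two forming bonds stand at 32% of their change in bond order. The blind forecast that the transition state would be early holds: the saddle point is early.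

That leaves the energies, the part a chemist asks about when planning a reaction. Unless something else is named, an energy here is an electronic energy at ωB97M-V/def2-TZVP on geometries from B3LYP-D3(BJ)/def2-SVP in the gas phase, and a barrier is counted from the separated molecules. The whole step, from the two partners to the ring, has a reaction energy in electronic energy between the separate, relaxed molecules of the two sides at ωB97M-V/def2-TZVP//B3LYP-D3(BJ)/def2-SVP in the gas phase that comes to -58.0 kcal/mol. For the climb to the saddle point, with the saddle point and the minima on both sides kept as optimised at B3LYP-D3(BJ)/def2-SVP, the barrier in electronic energy above the separated molecules in the gas phase comes to 8.1 kcal/mol at B3LYP-D3(BJ)/def2-SVP, 12.9 kcal/mol at M06-2X/def2-TZVP, 6.6 kcal/mol at PBE0-D3(BJ)/def2-SVP, 14.6 kcal/mol at ωB97X-D/def2-TZVP and 12.4 kcal/mol at ωB97M-V/def2-TZVP. The blind forecast of 16.0 kcal/mol for the barrier in electronic energy above the separated molecules at ωB97M-V/def2-TZVP//B3LYP-D3(BJ)/def2-SVP in the gas phase was 3.6 kcal/mol too high.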